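A: In `n1(c[c:6](c(n1)-c1n(c([nH]n1)=S)-c1ccc(F)cc1)[O-:4])-c1ccc(cc1)Cl.c1cc([CH2:8][Br:3])ccc1F>>c1cc(-n2c[c:6]([O:4][CH2:8]c3ccc(F)cc3)c(n2)-c2n[nH]c(n2-c2ccc(cc2)F)=S)ccc1Cl.[Br-:3]`, O4-C8 forms and C8-Br3 breaks. The drawing shows a displacement of halide from an alkyl halide by an aryloxide.

B: What sits on the reacting atoms?

A: O4 bears the formal negative charge of the substrate and is bonded to C6, a carbon of a five-membered ring with two adjacent nitrogens. One of those nitrogens carries a para-chlorophenyl ring. One of the two ring carbons beside C6 carries a second five-membered ring, the one with the carbon-sulfur double bond. In the fluorobenzyl bromide, C8 is a methylene carbon bearing Br3 and a para-fluorophenyl ring.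

B: How long are the two reacting bonds at the transition state?

A: The computed structure shows lengths of 2.09 Å for O4-C8 and 2.44 Å for C8-Br3 at the saddle point.

B: And on the two sides of it?

A: The computation yields a C8-Br3 separation of 1.97 Å at the reactant end of the path and O4-C8 at 1.44 Å at the path's product end.

B: What are the bond orders at the transition state?

A: To be clear on the term, GFN2-xTB supplied both the charges and the Wiberg bond orders. The saddle point has a bond order of 0.26 for O4-C8 in the transition state and a bond order of 0.51 for C8-Br3.

B: What about O4-C6, the link from that oxygen into its ring?

A: That bond comes out with a bond order of 1.32 for O4-C6.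

B: How close to a straight line do O4, C8 and Br3 stand?

A: The computed geometry has O4-C8-Br3 at 165° at the transition state.

B: Which partner gives electrons?

A: The substrate has given up charge at the transition state, and the fluorobenzyl bromide has taken up charge at the transition state.

B: How high does the barrier lie?

A: The geometries and energies were produced by a neural network potential, OrbMol v2. Values are gas-phase free energy (low modes treated after Grimme, 1 atm and 298 K), counted from the complex of both partners, save where noted. For this step the climb comes out as a barrier of 12.5 kcal/mol. The path was traced from a single starting conformer. The potential was fitted to ωB97M-V/def2-TZVPD.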